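`[Pd+:4]([c:6]1c(Oc2ccc(cc2)CO)c(=O)n(nc1)-c1cc(C)cc(C)c1)(<-[P:2](C(C)(C)C)(C(C)(C)C)C(C)(C)C)<-[OH:3][B-:5]([c:1]1ccc(cc1)F)(O)O`

I start with what stays the same on both sides. The pyridazinone ring stays on Pd4 through C6, with its dimethylphenyl group on a ring nitrogen and its hydroxymethylphenoxy group on the ring carbon next to C6. The bond Pd4-P2 stays. O3 stays on Pd4 and on B5. Here is the step: `[Pd+:4]([c:6]1c(Oc2ccc(cc2)CO)c(=O)n(nc1)-c1cc(C)cc(C)c1)(<-[P:2](C(C)(C)C)(C(C)(C)C)C(C)(C)C)<-[OH:3][B-:5]([c:1]1ccc(cc1)F)(O)O>>[Pd:4]([c:6]1cnn(c(c1Oc1ccc(cc1)CO)=O)-c1cc(cc(c1)C)C)(<-[OH:3][B:5](O)O)(<-[P:2](C(C)(C)C)(C(C)(C)C)C(C)(C)C)[c:1]1ccc(F)cc1`. The source of the coordinates and energies is a neural network potential named OrbMol v2. I read the drawing now, atom by atom. The step is an aryl transfer from boron to palladium (a transmetalation). C1 leaves B5 for Pd4. Pd4 carries tri-tert-butylphosphine through P2. At the start C1 is bound to B5 and already reaches the fourth site on Pd4. B5 also holds O3 and the other hydroxyl groups, and C1 sits in the fluorophenyl ring. This is a single step of the cycle, from a complex taken as already formed.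

The forecaster saw a cationic, square-planar Pd4 and judged that the tether through O3 already pressed C1 against the metal, with no ligand needing to leave and the ring of Pd4, O3, B5 and C1 already in place. It reasoned that the electrophilic metal pulled on a long, polarised C1-B5 bond of an electron-rich borate, and that boron flattened toward a boric acid still held through O3, with the fluorine only a weak influence. It put the main cost in ring strain and in the pressure of the aryl against the tert-butyl groups, and from that it forecast a modest barrier. It counted the neutralised charge separation and the new metal-aryl bond in favour of the step, set the strong donor phosphine opposite the aryl and the weak boric acid ligand against them, and still forecast clear exothermicity. An exothermic step, it concluded, had a fairly early saddle, with C1-B5 stretched only a little and Pd4-C1 still somewhat longer than in the product.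

Now the calculation. I want the bonds first, before any energy. Around Pd4, C1 faces P2 and O3 faces C6 at the saddle point. The forecast gave me an early saddle to test. Pd4-C1 is 2.33 Å in the first minimum, 2.14 Å at the transition state and 2.03 Å in the second minimum. For the forming bond at the transition state the forecast was 2.25 Å, 0.11 Å too long. Now the boron side. In the first minimum C1-B5 is 1.65 Å, at the saddle point 1.95 Å. On the breaking bond at the saddle point the forecaster named 1.85 Å, which is 0.10 Å too short. The sum of the three oxygen-boron-oxygen angles at B5 is 330° in the first minimum, 342° in the transition state and 360° in the second minimum. Now the other ligands on the metal. Pd4-O3 runs from 2.14 Å in the first minimum to 2.19 Å in the transition state. Pd4-P2 goes from 2.36 Å in the first minimum to 2.40 Å in the transition state and to 2.48 Å in the second minimum. I pause on the method. The potential approximates ωB97M-V with def2-TZVPD. Then I turn to energy. Counting starts at the starting minimum, in gas-phase electronic energy, unless said otherwise. The step climbs to a saddle point 7.2 kcal/mol above the start in electronic energy. The path started from one starting conformer. The guess for the barrier in electronic energy, 9.0 kcal/mol, came out 1.8 kcal/mol too high. I also get 5.4 kcal/mol as the free energy of activation at 298 K (low modes treated after Grimme). Now the end of the step. The step ends 6.0 kcal/mol below its start in electronic energy. On the end minus the start in electronic energy the forecaster offered -15.0 kcal/mol, which is 9.0 kcal/mol too low. The free energy of the step at 298 K comes to -9.5 kcal/mol. That leaves 13.2 kcal/mol in electronic energy for the reverse step.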